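The ring of atoms in which the bonds change, six of them at the saddle point, belongs to this reaction: `Br[C:4]([CH:9]=[CH2:2])=[CH2:3].C[C:8](C1CC1)=[S:5]>>C[C@:8]1(C2CC2)[CH2:3][C:4](Br)=[CH:9][CH2:2][S:5]1`. The step drawn here, read from left to right, is a hetero-Diels-Alder reaction of a diene with a thiocarbonyl compound.

What are the two molecules? The diene `[CH2:2]=[CH:9][C:4](=[CH2:3])Br` is a chain of four carbons in the sequence C3, C4, C9, C2, with double bonds at C3-C4 and C9-C2. C3 and C2 are its two methylene ends, the inner carbon C4 bears bromine, and the inner carbon C9 bears one hydrogen. In the thiocarbonyl compound `C[C:8](=[S:5])C1CC1`, C8 is double-bonded to S5 and also bears a methyl group and a cyclopropyl group.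

Which bonds change? C3-C8 forms, joining one methylene end to the thiocarbonyl carbon, and C2-S5 forms, joining the other end to sulfur. C8-S5, C3-C4 and C9-C2 each drop to a single bond, and C4-C9 rises to a double bond.

What is new in the product? In `C[C@:8]1(C2CC2)[CH2:3][C:4](Br)=[CH:9][CH2:2][S:5]1`, a six-membered ring contains sulfur. C8 is now a stereocentre bearing the methyl group, the cyclopropyl group, C3 and S5.

What shape has the saddle point? It is endo, with the cyclopropyl group as reference group.

Measured from the separated molecules, the two barriers share one level, B3LYP-D3(BJ)/def2-SVP in the gas phase, which also gave geometries and harmonic frequencies; in this class two molecules meet at the saddle point. Vibrations keep half a quantum each even at absolute zero: the zero-point energy; its change on the way to the saddle point goes into the barrier. This step shows 8.1 kcal/mol as electronic barrier and 9.5 kcal/mol with zero-point energy, hence a correction of +1.4 kcal/mol. Over 148 counted steps of the class: a median correction of +1.4 kcal/mol, +0.9 kcal/mol to +1.8 kcal/mol for four in five; this step's correction lies inside that range. The class's lesson for a further step: electronic barrier plus 1.4 kcal/mol for the barrier with zero-point energy; a margin of 0.5 kcal/mol covered at least four in five counted steps. 8.1 kcal/mol plus 1.4 kcal/mol makes 9.5 kcal/mol; computed: 9.5 kcal/mol; the gap, 0.0 kcal/mol, lies inside the margin.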